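`FC(F)(F)[C:5]([CH:1]=[C:10]=[O:4])=[O:2].FC(F)[CH:6]=[O:9]>>FC(F)[C@@H:6]1[O:2][C:5](C(F)(F)F)=[CH:1][C:10](=[O:4])[O:9]1`

`c1ccc(O[C:5]([CH:1]=[C:10]=[O:4])=[O:2])cc1.FC(F)[CH:6]=[O:9]>>FC(F)[C@H:6]1[O:2][C:5](Oc2ccccc2)=[CH:1][C:10](=[O:4])[O:9]1`

As drawn, from left to right, either reaction is a [4+2] cycloaddition of an alpha-oxoketene with a carbonyl compound to a 1,3-dioxin-4-one.

Both reactions start from the same aldehyde, with carbonyl carbon C6, carbonyl oxygen O9 and a difluoromethyl group on C6. Both also use the same ketene backbone. C10 carries O4 and is double-bonded to C1, which has one hydrogen. C1 is joined to C5, the carbon of a second carbonyl, whose oxygen is O2.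

Two bonds form, the same in both reactions: O2-C6 and C10-O9. No bond breaks as drawn. In the redrawn skeleton, O2-C5 drops to a single bond, C1-C10 drops to a single bond, C6-O9 drops to a single bond, and C5-C1 rises to a double bond.

The one change is the group on C5. The trifluoromethyl member has a trifluoromethyl group there, and its second carbonyl is a ketone. The phenoxy member has a phenoxy group there, bound through its oxygen, and its second carbonyl is an ester. C5 makes no new bond to a new partner, but it stands directly next to O2, which does.

Each product has a six-membered ring. Going round it, one meets C6, O2, C5, C1, C10 and O9. C10 keeps O4 as a carbonyl, C5 keeps the varied group, and C6 holds a hydrogen and the difluoromethyl group between the two ring oxygens.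

Which barrier is the lower is said only for gaps over 1.0 kcal/mol; one set of geometries, from B3LYP-D3(BJ)/def2-SVP, serves both levels; both members' barriers are counted from the separated molecules; electronic energy and the gas phase apply to every barrier here.

At M06-2X/def2-TZVP, the trifluoromethyl member has a barrier of 3.1 kcal/mol and the phenoxy member one of 6.9 kcal/mol: the two lie 3.8 kcal/mol apart, and the trifluoromethyl member has the lower barrier.

The trifluoromethyl member's barrier stands at 2.1 kcal/mol and the phenoxy member's at 5.2 kcal/mol at ωB97M-V/def2-TZVP: the trifluoromethyl member has the lower barrier, by 3.1 kcal/mol.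

Between M06-2X/def2-TZVP and ωB97M-V/def2-TZVP the two barriers move by -1.0 kcal/mol (the trifluoromethyl member) and -1.7 kcal/mol (the phenoxy member); the gap between the two, counted as the phenoxy member's barrier less the trifluoromethyl member's, changes from +3.8 kcal/mol to +3.1 kcal/mol, by 0.7 kcal/mol.

For the 628 pairs counted in this class, which 377 reactions make up, barriers move by 1.3 kcal/mol in the median, gaps by 0.3 kcal/mol, each taken without its sign; in eight of ten pairs the gap moves by 0.6 kcal/mol at most; among the 302 pairs with a called gap at M06-2X/def2-TZVP the order is the same at ωB97M-V/def2-TZVP for 245, the other way round for none and too close to call for 57; this pair is one of those counted.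

If a further pair of this class is in question, the gap at M06-2X/def2-TZVP carries over to ωB97M-V/def2-TZVP as it is, within 0.6 kcal/mol in eight cases of ten; against a gap's 0.3 kcal/mol, a barrier's own median move is 1.3 kcal/mol: twice as much or more; the 0.6 kcal/mol comes from the spread of the gaps' moves and says nothing of the error of either level.

This pair's own move of the gap, 0.7 kcal/mol, lies beyond the 0.6 kcal/mol that covers eight cases of ten; the trifluoromethyl member has the lower barrier at M06-2X/def2-TZVP and at ωB97M-V/def2-TZVP alike: the order holds.

How often such an estimate holds was counted on some computed cases of the class; for further cases it may hold less often.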